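As drawn, the step runs `C=[CH:5][N:7](C)O.N[CH:6]=[O:2]>>C=[CH:5][O:2][C@H:6](N)[N:7](C)O`. Start with what hangs on the reacting atoms. On the left, N7 carries three groups: a methyl group, a hydroxyl group and a vinyl group, and C5 is the vinyl carbon bonded to N7. The far end of that vinyl group is a methylene end, and it stays as it is on the right. In the partner, C6 carries an amino group, one hydrogen and a double bond to O2.

Now the right side. The vinyl group sits on O2, and N7, still with its methyl and hydroxyl groups, sits on C6. Reading across, N7-C6 forms, C5-O2 forms and N7-C5 breaks, while C6-O2 drops to a single bond. So the two molecules trade partners: the vinyl group leaves nitrogen for oxygen, and the nitrogen goes onto the carbon that held the oxygen.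

In the calculation, N7, C5, O2 and C6 form a ring of four atoms at the saddle point. That saddle point and the minima on both sides were optimised at B3LYP-D3(BJ)/def2-SVP, and every other level here is a single point on those structures.

As a bench chemist, I want the level beside any barrier I read. How high is this saddle point? What does the dispersion term do to that figure? How much does the figure differ from level to level?

Energies are given in electronic energy at B3LYP-D3(BJ)/def2-SVP in the gas phase, unless something else is named, and a barrier is counted from the separated molecules. Take the dispersion term on its own. At B3LYP-D3(BJ)/def2-SVP, in electronic energy, the D3(BJ) dispersion term lowers the barrier, counted from the separated molecules, by 5.6 kcal/mol. Next comes a level with another functional and another basis set. Set against B3LYP-D3(BJ)/def2-SVP, M06-2X/def2-TZVP//B3LYP-D3(BJ)/def2-SVP moves the barrier, counted from the separated molecules, by 0.1 kcal/mol, which counts as about the same, both in electronic energy in the gas phase. The last level keeps that basis set and brings a third functional. Set against B3LYP-D3(BJ)/def2-SVP, ωB97M-V/def2-TZVP//B3LYP-D3(BJ)/def2-SVP moves the barrier, counted from the separated molecules, by 0.6 kcal/mol, which counts as about the same, both in electronic energy in the gas phase.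

Now the barriers themselves, in the same order, opening with the level of the geometry. The barrier in electronic energy above the separated molecules in the gas phase, always with the saddle point and the minima on both sides as optimised at B3LYP-D3(BJ)/def2-SVP, comes to 50.8 kcal/mol at B3LYP-D3(BJ)/def2-SVP, 56.4 kcal/mol at B3LYP/def2-SVP, 50.7 kcal/mol at M06-2X/def2-TZVP and 50.2 kcal/mol at ωB97M-V/def2-TZVP.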